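Start with the ring of five reacting atoms in `CS(=O)(=O)[N:1]=[N+:7]=[N-:2].C[C:9]#[C:8]C=O>>CS(=O)(=O)[n:1]1[n:7][n:2][c:8](C=O)[c:9]1C`: N1, N7 and N2 from the azide, C8 and C9 from the alkyne. N1 carries the methylsulfonyl group, C8 the aldehyde group and C9 a methyl group. Two bonds form, N1-C9 and N2-C8, and the ring closes. The step drawn here, read from left to right, is a 1,3-dipolar cycloaddition of an azide to an alkyne.

A sceptic asks what the words "the barrier" refer to here. How high does this saddle point stand, in which kind of energy, and counted from which zero? Does each change of convention move the figure, and in which direction? Some convention has to come first. Energies are given in electronic energy at ωB97M-V/def2-TZVP//B3LYP-D3(BJ)/def2-SVP in the gas phase and a barrier is counted from the separated molecules, unless something else is named.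

For the bare electronic energy, the calculation gives a 19.0 kcal/mol barrier in electronic energy above the separated molecules at ωB97M-V/def2-TZVP//B3LYP-D3(BJ)/def2-SVP in the gas phase. What does zero-point vibration do to that figure? Here the saddle point carries a 19.9 kcal/mol barrier in electronic energy with zero-point energy above the separated molecules at ωB97M-V/def2-TZVP//B3LYP-D3(BJ)/def2-SVP in the gas phase. Is the enthalpy any different? The step has a 19.4 kcal/mol barrier in enthalpy above the separated molecules at ωB97M-V/def2-TZVP//B3LYP-D3(BJ)/def2-SVP in the gas phase. Free energy comes next, and the same saddle point now carries a 32.8 kcal/mol barrier in free energy (harmonic, 1 atm) above the separated molecules at ωB97M-V/def2-TZVP//B3LYP-D3(BJ)/def2-SVP in the gas phase. What happens when the low modes are handled another way? That treatment yields a 33.2 kcal/mol barrier in free energy (low modes after Grimme, 1 atm) above the separated molecules at ωB97M-V/def2-TZVP//B3LYP-D3(BJ)/def2-SVP in the gas phase.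

One more choice remains open in any free energy. The standard state names the reference concentration or pressure at which each species is counted when its free energy is quoted, and for a dissolved species that reference is a concentration. With a concentration as reference, the harmonic treatment yields a 30.9 kcal/mol barrier in free energy (harmonic, 1 M) above the separated molecules at ωB97M-V/def2-TZVP//B3LYP-D3(BJ)/def2-SVP in the gas phase. The Grimme treatment, on the same reference, yields a 31.3 kcal/mol barrier in free energy (low modes after Grimme, 1 M) above the separated molecules at ωB97M-V/def2-TZVP//B3LYP-D3(BJ)/def2-SVP in the gas phase.

So far every count has begun at the separated molecules. Can it begin elsewhere? The two partners also form a complex, a minimum at the reactant end of the path. Counted from it, the calculation finds a 24.9 kcal/mol barrier in electronic energy above the complex of the two partners at ωB97M-V/def2-TZVP//B3LYP-D3(BJ)/def2-SVP in the gas phase. Its free-energy counterpart is a 26.0 kcal/mol barrier in free energy (low modes after Grimme, 1 atm) above the complex of the two partners at ωB97M-V/def2-TZVP//B3LYP-D3(BJ)/def2-SVP in the gas phase.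

How far apart do the two zeros lie? Counted from the complex of the two partners the barrier in electronic energy at B3LYP-D3(BJ)/def2-SVP in the gas phase is 9.5 kcal/mol higher than counted from the separated molecules. Keep basis-set superposition in mind: with a double-zeta basis, partners that sit close use each other's basis functions, so the complex and the saddle point both come out a few kcal/mol too low relative to the separated molecules.

Where does the step lead? The path shows a -62.4 kcal/mol reaction energy in electronic energy between the minima at the two ends of the path at B3LYP-D3(BJ)/def2-SVP in the gas phase. The step has a -63.6 kcal/mol reaction energy in electronic energy between the minima at the two ends of the path at ωB97M-V/def2-TZVP//B3LYP-D3(BJ)/def2-SVP in the gas phase.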